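The ring of atoms in which the bonds change is to be read from the reaction `C/[N:2]=[N+:6](\C)[N-:4]c1ccc(F)cc1.Cl[C:7]#[CH:8]>>C[N:2]1[N:6](C)[N:4](c2ccc(F)cc2)[C:7](Cl)=[CH:8]1`: at the saddle point it has five members, N2, N6, N4, C7 and C8. Three of the five are the nitrogens of `C/[N:2]=[N+:6](\C)[N-:4]c1ccc(F)cc1`, a chain in which N2 is double-bonded to N6 and N6 is single-bonded to N4. The other two are the carbons of `C#CCl`, chloroacetylene, joined by a triple bond. The step drawn here, read from left to right, is a 1,3-dipolar cycloaddition of an azimine to an alkyne.

The drawing of the azimine puts a formal positive charge on the central nitrogen N6 and a formal negative charge on the terminal nitrogen N4, while N2, at the other end of the chain, carries no formal charge. Each of the three nitrogens bears one group. N2 has a methyl group, N6 has a second methyl group, and N4 has a para-fluorophenyl group, a benzene ring attached through the carbon opposite the fluorine. The two ends of the alkyne differ as well: C7 bears the chlorine, and C8 bears a hydrogen.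

Two bonds form in this step, and each joins an end of the nitrogen chain to an end of the alkyne. N2-C8 forms between the methyl-bearing terminal nitrogen and the hydrogen-bearing carbon. N4-C7 forms between the aryl-bearing nitrogen and the chlorine-bearing carbon. No bond breaks. N2-N6 drops to a single bond as drawn in the product, and C8-C7 goes from the triple bond of the alkyne to the double bond of the product. N6-N4 is drawn as a single bond on both sides of the arrow. The drawings fix the connectivity at the two ends of the step and nothing between them. The product `CN1C=C(Cl)N(c2ccc(F)cc2)N1C` is a neutral five-membered ring of three adjacent nitrogens and two carbons, with its one double bond between the two carbons. Every group stays on the atom that bore it: the two methyl groups on adjacent ring nitrogens, the para-fluorophenyl group on the nitrogen next to the chlorine-bearing carbon, and the hydrogen on the carbon next to a methyl-bearing nitrogen.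

A bond's progress is the share made of its change in Wiberg bond order from end to end of the path; the energies, electronic, in the gas phase, at B3LYP-D3(BJ)/def2-SVP, count from the complex of the two partners. 17.9 kcal/mol is the barrier, -46.4 kcal/mol the reaction energy. The saddle point in numbers: N2-C8 2.05 Å (bond order 0.39) and N4-C7 2.30 Å (bond order 0.25). At the saddle point the two forming bonds have come 29% of their way on the mean; its class, 158 steps computed alike, has a median of 30%, with eight of ten from 28% to 32%: this step lies at the lower edge of that span, within a point of its end. Of these steps the half with a reaction energy of -51.5 kcal/mol or under has its saddle points at a median of 29%, the other half at 30%: within a point of each other: in this class the two halves do not part; this step is of the less downhill half. Three classes computed alike, in the order of their median reaction energies, each with that median and with the median of how far the bonds have come at its saddle points: this step's own class, 158 steps: -51.5 kcal/mol, 30%; 174 steps of the kind a 6 pi electrocyclic ring closure: -22.7 kcal/mol, 40%; 128 steps of the kind a loss of dihydrogen from a five-membered ring (a 1,4-elimination across the ring): +10.1 kcal/mol, 47%. Eight of ten or more of the steps of this step's class keep within 2 points of its median; allow for as much on a next step of the class.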